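The bonds to be made and broken stand in the drawing, `[BH3-:3][NH3+:8].CC(C)(c1ccccn1)[CH:7]=[O:1]>>[BH2:3][NH2:8].CC(C)(c1ccccn1)[CH2:7][OH:1]`: H8-O1 and H3-C7 form, H8-N8 and B3-H3 break. The step drawn here, read from left to right, is a transfer of two hydrogens from an amine borane to a carbonyl group. Take nothing on trust and go through the atoms one by one. In the smaller partner B3 and N8 are joined, H3 stands on B3, and H8 stands on N8. B3 bears a formal negative charge and N8 a formal positive one. In the other partner C7 carries a double bond to O1 and is tied to a carbon that bears two methyl groups and a six-membered ring with one nitrogen atom. The drawing changes nothing at that ring or at those methyl groups. H3 has to land on C7 and H8 on O1, and C7-O1 drops to a single bond. C7 and O1 are neighbours, so the two hydrogens arrive at the two ends of one double bond. B3 and N8 are neighbours too, so the same two hydrogens leave from one bonded pair of atoms. The drawing stops there, and the rest has to come from the calculation.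

First the convention: barriers are counted from the complex of the two partners; unless something else is named they are given in electronic energy, in the gas phase, at B3LYP-D3(BJ)/def2-SVP. For the bonds, bond orders are Wiberg bond orders in the IAO basis. The path runs in one stage.

Where on the path does the transition state lie? The transition state comes at 44% of the stretch of the path in which the bonds change. And how high does it stand? The climb comes out as a 7.7 kcal/mol barrier in electronic energy above the complex of the two partners at B3LYP-D3(BJ)/def2-SVP in the gas phase. Beside it stands an 11.1 kcal/mol barrier in electronic energy above the complex of the two partners at ωB97M-V/def2-TZVP//B3LYP-D3(BJ)/def2-SVP in the gas phase. How far have the four bonds moved at that saddle point? The four forming and breaking bonds have made 36% of their change in bond order at the transition state, on average: by that measure (under 40% early, over 60% late) it is early; where it lies on the way, in per cent of the stretch, is another measure.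

Do the two bonds at H8 change one after the other, or as a pair? Along the path H8-O1 and H8-N8 change together. And where do the two bonds at H3, B3-H3 and H3-C7, reach half of their change? B3-H3 reaches half of its change at 45% of the stretch of the path in which the bonds change, and H3-C7 reaches half of its change at 46% of that stretch.

Which partner has the stronger claim on H8, N8 or O1, and which on H3, B3 or C7? 50% into the stretch of the path in which the bonds change, the electronic energy at B3LYP-D3(BJ)/def2-SVP in the gas phase stands at 6.5 kcal/mol above the complex of the two partners; H8-O1 is 1.27 Å long (bond order 0.40), H3-C7 is 1.28 Å long (0.56), H8-N8 is 1.23 Å long (0.50), B3-H3 is 1.45 Å long (0.38).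

Do N8 and B3 keep any hold on H8 and H3 further along? 99% into that stretch the energy stands at -13.9 kcal/mol; H8-O1 is 0.97 Å long (bond order 0.79), H3-C7 is 1.11 Å long (0.89), H8-N8 is 1.86 Å long (0.08), B3-H3 is 1.97 Å long (0.06). The point at 99% of that stretch is not the path's end: its energy stands 6.1 kcal/mol above the minimum at the product end of the path. The calculation finds a reaction energy in electronic energy between the minima at the two ends of the path at B3LYP-D3(BJ)/def2-SVP in the gas phase that comes to -20.0 kcal/mol.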